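Question: for the reaction `[NH:3]=[CH2:8].C=[CH:2][CH:4](NC)[OH:9]>>CN[CH:4]=[O:9].C=[CH:2][CH2:8][NH2:3]`, where along the path does the transition state lie, in which order do the bonds change, and how high is the barrier?

Start with the groups as drawn. The imine `[CH2:8]=[NH:3]` consists of the nitrogen N3, which carries one hydrogen, and the methylene carbon C8. In the partner `C=[CH:2][CH:4]([OH:9])NC` the carbon C4 bears three substituents besides its hydrogen: the hydroxyl group made of O9 and H9, a methylamino group, and a vinyl group attached through C2. The products are `CN[CH:4]=[O:9]` and `C=[CH:2][CH2:8][NH2:3]`. To get there, C8-C2 forms and N3-H9 forms, while C2-C4 breaks and H9-O9 breaks. C4-O9 rises to a double bond, and C8-N3 drops to a single bond. The reacting atoms O9, H9, N3, C8, C2 and C4 close a ring of six atoms at the transition state.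

What would one expect from the structures alone? The forecaster reasoned that the hydroxyl hydrogen would pass readily to the imine nitrogen, so the hydrogen transfer should come before the carbon changes. It reasoned that the oxygen would then push electrons toward C4 and into the bond to the vinyl group. The forecaster thought that the released vinyl carbon would attack the carbon of the protonated imine. With the hydrogen running in front, the forecaster expected a profile in two stages, a proton shift and then the carbon reorganisation. The forecaster judged the shift of a vinyl group through such a ring to be costly, so the barrier should be high despite the amide that is made. The transition state was expected to be central on the overall coordinate.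

Now the calculation. On conventions, the level is B3LYP-D3(BJ)/def2-SVP in the gas phase and the energies are given in electronic energy, unless something else is named; a barrier is counted from the complex of the two partners. Also, bond orders are Wiberg bond orders in the IAO basis and charges are IAO charges.

The place to look at is the top of the path, where all four forming or breaking bonds of the ring can be inspected side by side: 48% into the stretch of the path in which the bonds change, the electronic energy at B3LYP-D3(BJ)/def2-SVP in the gas phase stands at 46.4 kcal/mol above the complex of the two partners; C8-C2 is 2.00 Å long (bond order 0.45), N3-H9 is 1.08 Å long (0.71), C2-C4 is 1.76 Å long (0.67), H9-O9 is 1.54 Å long (0.18). On its location, the transition state comes at 48% of the stretch of the path in which the bonds change. The blind forecast that the transition state would be central holds: judged by how far the bond changes have come, the transition state is central.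

What about the two bonds to H9? Along the path H9-O9 and N3-H9 change together, and N3-H9 reaches half of its change at 33% of the stretch of the path in which the bonds change. For the bond from C4 to the vinyl group, C2-C4 reaches half of its change at 61% of that stretch. Concerning the sequence, the blind forecast that N3-H9 would change before C2-C4 along the path holds: along the path N3-H9 changes before C2-C4. As to the profile, the forecast that the path would run in two stages does not hold: the path runs in one stage.

Beyond the top, the carbon atoms C8, C2 and C4 are the ones to watch: 75% into the stretch of the path in which the bonds change, the electronic energy at B3LYP-D3(BJ)/def2-SVP in the gas phase stands at 32.2 kcal/mol above the complex of the two partners; C8-C2 is 1.76 Å long (bond order 0.79), N3-H9 is 1.03 Å long (0.82), C2-C4 is 2.00 Å long (0.30), H9-O9 is 1.72 Å long (0.09).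

There remains the height. The path's own top corresponds to a barrier of 46.4 kcal/mol in electronic energy above the complex of the two partners at B3LYP-D3(BJ)/def2-SVP in the gas phase. A single-point energy on the same geometries yields a barrier of 54.1 kcal/mol in electronic energy above the complex of the two partners at ωB97M-V/def2-TZVP//B3LYP-D3(BJ)/def2-SVP in the gas phase. The blind forecast of 38.0 kcal/mol for the barrier in electronic energy above the complex of the two partners at B3LYP-D3(BJ)/def2-SVP in the gas phase lies 8.4 kcal/mol under the calculated value.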